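How far along its path does the saddle point of this step lie, and does this step go with the others of its class?

Let us begin with what is drawn: `[CH:6]#[N+:3][CH2-:9].C/[N:2]=[CH:5]/CC(F)(F)F>>C[N:2]1[CH2:9][N:3]=[CH:6][C@@H:5]1CC(F)(F)F`. Take the left side of the arrow one molecule at a time. One molecule is a chain of three heavy atoms, C6, N3 and C9. C6 carries one hydrogen and is joined to N3 by a triple bond. N3 carries a formal positive charge and has no substituent beyond its two carbon neighbours. C9 carries two hydrogens and a formal negative charge. So both carbon ends of this chain bear hydrogen alone. The other molecule has a double bond between N2 and C5. N2 carries a methyl group. C5 carries one hydrogen and a methylene group, and that methylene group in turn carries a trifluoromethyl group, so the three fluorine atoms sit on the carbon next but one to C5.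

The step drawn here, read from left to right, is a 1,3-dipolar cycloaddition of a nitrile ylide to an imine.

Now read the right side of the arrow. The product is a ring of five atoms, in the order N2, C9, N3, C6 and C5 around the ring. Two bonds form. C6-C5 joins the hydrogen-bearing end of the ylide that held the triple bond to the imine carbon. C9-N2 joins the methylene end of the ylide to the imine nitrogen. Every atom keeps the neighbours it had, and the drawing shows no bond breaking. C5-N2 drops to a single bond. The methyl group stays on N2, which is now a ring nitrogen with three carbon neighbours. The side chain with the trifluoromethyl group stays on C5, which now has four different neighbours and is drawn with one configuration. C9 is now a ring methylene group between N2 and N3, and the formal charges of the ylide are gone from the drawing. The ring keeps one double bond, a carbon-nitrogen bond at C6, and C6 still carries its one hydrogen.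

So how far have C6-C5 and C9-N2 come at the saddle point, and where does that place this step?

Energies are electronic, at B3LYP-D3(BJ)/def2-SVP in the gas phase, counted from the complex of the two partners; how far a bond has come means the share made of its change in Wiberg bond order between the path's two ends. 10.5 kcal/mol up to the saddle point, -54.6 kcal/mol from end to end of the path. At the saddle point C6-C5 measures 2.32 Å (bond order 0.29) and C9-N2 measures 2.32 Å (bond order 0.25).

27%: so far, on the mean, the two forming bonds have come at the saddle point; over 35 steps of the class, computed alike, the median is 26%, and the middle eight tenths run from 25% to 27%: this step lies at the upper edge of that span, within a point of its end. Of these steps the half with a reaction energy of -56.2 kcal/mol or under has its saddle points at a median of 26%, the other half at 26%: within a point of each other: in this class the two halves do not part; this step is of the less downhill half. Three classes, computed alike and ordered by their median reaction energies, each with that median and, behind it, the median of how far the bonds have come at its saddle points: this step's own class, 35 steps: -56.2 kcal/mol, 26%; 97 steps of the kind a [2,3]-sigmatropic rearrangement of an allylic sulfoxide or selenoxide (the Mislow-Evans type): -10.3 kcal/mol, 45%; 328 steps of the kind a loss of carbon monoxide from a furan-2,3-dione to an alpha-oxoketene: +19.0 kcal/mol, 68%. Within one point of the median of this step's class: there lie eight of ten or more of its steps, and so much a next step of the class has to allow for. At the more reliable ωB97M-V/def2-TZVP the median reaction energy for the [2,3]-sigmatropic rearrangement of an allylic sulfoxide or selenoxide would be about -1 kcal/mol in place of -10.3 kcal/mol. In solution an allylic sulfoxide is as a rule more stable than its sulfenate, so that rearrangement usually runs slightly uphill.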